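`C[c:1]1[n:3][cH:7][cH:6][n:10][n:11]1.C[C:4](C)=[CH2:2]>>C[C@:1]12[N:3]=[CH:7][C@H:6]([N:10]=[N:11]1)[C:4](C)(C)[CH2:2]2`

`C[c:1]1[n:3][cH:7][cH:6][n:10][n:11]1.C[C:4]([N+](=O)[O-])=[CH2:2]>>C[C@:1]12[N:3]=[CH:7][C@H:6]([N:10]=[N:11]1)[C@@:4](C)([N+](=O)[O-])[CH2:2]2`

One class holds both reactions shown: taken from left to right as drawn, either one is a Diels-Alder reaction of an azine with an alkene or allene.

The methyl member and the nitro member have one left-hand molecule in common, `C[c:1]1[n:3][cH:7][cH:6][n:10][n:11]1`: a six-membered ring of C1, N3, C7, C6, N10 and N11, with a methyl group on C1. The second left-hand molecule of each member is an alkene whose methylene end is C2 and whose other end, C4, carries a methyl group and one further group. The right-hand side of each member is a single bicyclic molecule. C1-C2 and C6-C4 are its new bonds, and they join the two alkene carbons to opposite ends of the ring. No bond is lost outright. C2-C4 drops to a single bond. In the ring, N3-C7 and N11-N10 rise to double bonds, while C1-N3, C1-N11, N10-C6 and C7-C6 drop to single bonds. The one group that is changed is on C4: a methyl group in the methyl member, a nitro group in the nitro member. On the left-hand side, C4 is a carbon of the double bond to C2. On the right-hand side, C4 is an end of the new bond C6-C4. On both sides, then, the group sits directly on an atom whose bonds change.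

A difference of 1.0 kcal/mol or less is too close to call; above that, the lower reaction energy is the more negative or less positive one; for both members the reaction energy is taken between the separate, relaxed molecules of the two sides, right-hand side less left-hand side; what is compared throughout is the electronic reaction energy at B3LYP-D3(BJ)/def2-SVP; the same structures, those optimised in the gas phase, are used in both media.

The methyl member's reaction energy in the gas phase amounts to -12.5 kcal/mol, the nitro member's to -13.9 kcal/mol; the two differ by 1.4 kcal/mol, with the nitro member the lower.

For the reaction energy in a conductor-like polarizable continuum model of toluene the calculation returns -11.9 kcal/mol for the methyl member and -12.4 kcal/mol for the nitro member; with a difference of 0.5 kcal/mol no lower member is named.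

Run the nitro member's reaction forwards and the methyl member's backwards, on paper: the energy of that exchange is the nitro member's reaction energy less the methyl member's.

The shifts from the gas phase to the conductor-like model of toluene are +0.6 kcal/mol (the methyl member) and +1.5 kcal/mol (the nitro member): the difference goes from -1.4 kcal/mol to -0.5 kcal/mol, a change of 0.9 kcal/mol.

The count for this class covers 319 pairs built from 277 reactions: the median sizes are 0.9 kcal/mol for the shift of a reaction energy and 0.4 kcal/mol for the change of a difference; in eight pairs out of ten the change stays at 0.7 kcal/mol or less; for the 233 pairs that can be ranked in the gas phase, the ranking in the conductor-like model of toluene is the same in 217, reversed in none and too close to call in 16; this pair is one of the pairs counted for the class.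

Given a further pair from this class, take the difference in the conductor-like model of toluene to be its value in the gas phase: within 0.7 kcal/mol of that value eight times out of ten; the lower member stays the lower in 217 of 233 pairs that can be ranked; one reaction energy alone shifts by 0.9 kcal/mol in the median, at least double the 0.4 kcal/mol of a difference; the 0.7 kcal/mol reflects how the differences scatter, not how accurate the continuum model is.

This pair: a change of 0.9 kcal/mol in the difference, outside the 0.7 kcal/mol that covers eight pairs in ten; and a ranking is possible in the gas phase (the nitro member lower) but not in the conductor-like model of toluene.

How often such an estimate holds was counted on some computed cases of the class; for further cases it may hold less often.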